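Student: Looking at `CC(C)(C)[C:7]#[N+:3][CH-:5][C:6](C#N)=[CH2:4]>>CC(C)(C)[C:7]1=[N:3][CH:5]=[C:6](C#N)[CH2:4]1`, which bonds have to change, and how high is the barrier on the way to the ring?

Tutor: Let us start with the bonds. One bond has to be made: C7-C4, which joins C7, the carbon carrying the tert-butyl group, to the methylene end C4. Nothing in the drawing has to be broken outright, yet the drawn multiplicities shift. C7-N3 is drawn triple in the open chain and double in the ring. C5-C6 rises to a double bond. C6-C4 drops to a single bond.

Read along the chain of the reactant and you meet C7, then N3, then C5, then C6, and C6 carries both the cyano group and the methylene carbon C4. The ring that closes therefore holds C7, N3, C5, C6 and C4. The drawn product has a five-membered ring. The tert-butyl group stays on C7 and the cyano group stays on C6 on both sides of the arrow. C5 carries one hydrogen on both sides, and C4 carries two.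

As drawn, from left to right, this step is a 1,5-electrocyclisation of a C-vinyl nitrile ylide.

What remains open we take up along the path, each question as we reach it. The path runs in one stage. A word on the footing first: here the level is B3LYP-D3(BJ)/def2-SVP in the gas phase, energies are told in electronic energy and a barrier is measured from the minimum at the reactant end of the path, save where something else is named. Bond orders are Wiberg bond orders in the IAO basis.

The atoms to keep your eye on are C7 and C4, the two atoms of the new bond. Where does the transition state lie? The transition state comes at 32% of the stretch of the path in which the bonds change. At that saddle point, take the pair C7 and C4 once again: in the calculation, 32% into the stretch of the path in which the bonds change, the electronic energy at B3LYP-D3(BJ)/def2-SVP in the gas phase stands at 11.8 kcal/mol above the minimum at the reactant end of the path; C7-C4 is 2.46 Å long (bond order 0.32).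

How high is the barrier, then? The calculation finds a barrier that comes to 11.8 kcal/mol above the minimum at the reactant end of the path, in electronic energy at B3LYP-D3(BJ)/def2-SVP in the gas phase. Beside it stands a barrier that comes to 9.2 kcal/mol above the minimum at the reactant end of the path, in electronic energy at ωB97M-V/def2-TZVP//B3LYP-D3(BJ)/def2-SVP in the gas phase.

How far has the forming bond C7-C4 come at the transition state? Early or late is judged here by the bond order: the forming bond has come 24% of its way at the transition state (early under 40%, late over 60%), which makes it early; the place on the way, in per cent of the stretch, is a second measure. And where along the stretch does C7-C4 reach the midpoint of its change? C7-C4 has made half of its change by 51% of the stretch of the path in which the bonds change.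

Then look at C7-C4 once more: 96% into the stretch of the path in which the bonds change, the electronic energy at B3LYP-D3(BJ)/def2-SVP in the gas phase stands at 27.2 kcal/mol below the minimum at the reactant end of the path; C7-C4 is 1.69 Å long (bond order 0.95). The path goes on beyond the point at 96% of that stretch: the energy there is still 16.6 kcal/mol above the minimum at the product end of the path. For the step as a whole, the calculation gives a reaction energy that comes to -43.8 kcal/mol between the minima at the two ends of the path, in electronic energy at B3LYP-D3(BJ)/def2-SVP in the gas phase. With the geometries unchanged, a better level, ωB97M-V/def2-TZVP, gives this step a reaction energy of -52.1 kcal/mol.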